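What did the forecaster have in front of it? Only drawings, the list of changing bonds and the question. No energy, no length, no bond order. I take the same drawings first.

The reactant is `CC[C:3](C)(C)[C:6](C)(N)[OH:2]`. C6 carries a methyl group, an amino group, the hydroxyl oxygen O2 and the quaternary carbon C3. H2 sits on O2. The products are `C[C:6](N)=[O:2]` and `CC[CH:3](C)C`. So I read off the changes. C6-C3 breaks. O2-H2 breaks. C3-H2 forms. C6-O2 rises to a double bond. The reacting atoms O2, C6, C3 and H2 close a ring of four atoms at the transition state.

Now the forecaster's line of thought. The forecaster reasoned that a four-centre ring of this kind should cost a great deal. It reasoned that C3 has no lone pair to take H2 until C6-C3 has come apart to a good degree. The forecaster argued that the amino group on C6 would feed the growing carbonyl and should bring the barrier down. The forecaster thought that a bond between two fully substituted carbons should be weak. It expected energy to be released on going to the amide and the alkane. The forecaster judged that a tertiary carbon would make a poor carbanion, which it thought should limit the gain. From these weights it guessed its barrier.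

On geometry, the forecaster expected C6-C3 to be well stretched, since it thought the carbon would have to be freed before it could accept the hydrogen. It expected H2 to be in transit, at some distance from C3. Weighing the expected release of energy and the unfinished hydrogen transfer against the long carbon-carbon distance, the forecaster concluded that the transition state would be central.

The RGD1 data set gives the saddle point and the energies: electronic energies at B3LYP-D3/TZVP in the gas phase, each side as the set optimised it, each molecule on its own. Ours, on the set's geometries, are the bond orders (Wiberg, IAO basis) and the IAO charges, at B3LYP-D3(BJ)/def2-SVP. The set assigned the saddle point to this reaction with a trained classifier, and it reports no path followed from it at a DFT level.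

I begin with the heavy-atom bond. The optimised saddle point has C6-C3 at 2.35 Å at the transition state. On that distance, the forecast of 2.20 Å for C6-C3 came out 0.15 Å too short, which counts as a hit. Next the new bond to hydrogen. I find C3-H2 at 1.54 Å. The forecast of 1.55 Å for C3-H2 came out 0.01 Å too long, which counts as a hit. The third side of the ring is the old bond to oxygen, and there the geometry shows O2-H2 at 1.17 Å.

Lengths are one measure. Bond orders are the other. I read C6-C3 with a bond order of 0.27 and C3-H2 with a bond order of 0.25. The oxygen side has O2-H2 with a bond order of 0.43 and C6-O2 with a bond order of 1.11. Set against each other, the bond order of O2-H2 at the transition state, 0.43, is larger than that of C6-C3, 0.27.

How far has each bond come between the reactant picture and the product picture? As shares: C6-C3 stands at 71% of its change in bond order at the transition state, and O2-H2 stands at 50% of its change in bond order. For the forming bond, C3-H2 stands at 27% of its change in bond order. Comparing the two bonds at C3, at the transition state, C3-H2 is less advanced than C6-C3. Then the mean: on average the three forming and breaking bonds stand at 49% of their change in bond order at the transition state. As to where the saddle point lies, the blind forecast that the transition state would be central holds: the saddle point is central.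

Energies come now. The two sides differ by a -11.6 kcal/mol reaction energy. The way back has a reverse barrier of 81.6 kcal/mol above the separate products. In the forward direction the calculation gives a 70.0 kcal/mol barrier above the reactant. For this height, the blind forecast of 58.0 kcal/mol for the barrier came out 12.0 kcal/mol too low.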